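The same two starting structures feed four paths, and what differs is the pairing of the ends and a name, endo or exo. Let us put the partners on the board: the diene `N#C[C:9]1=[CH:7]C[CH:1]=[CH:6]1` and the dienophile `COC[CH:8]=[S:5]`. The diene is a five-membered ring with its termini at C7 and C1. Its inner carbons are C9 and C6, and the cyano group stands on C9, which is bonded to C7. The dienophile has a double bond between C8 and S5, and C8 bears the methoxymethyl group.

Two bonds form in each path, and there are two ways to pair the ends. In the first pairing, a new bond C7-C8 and a new bond C1-S5 close up, and sulfur lands on the terminus with no bond to C9: `N#C[C:9]1=[CH:7]C[CH:1]=[CH:6]1.COC[CH:8]=[S:5]>>COC[C@H:8]1[C@@H:7]2C[C@@H:1]([CH:6]=[C:9]2C#N)[S:5]1`. In the second, a new bond C1-C8 and a new bond C7-S5 close up, and sulfur lands on the terminus bonded to C9: `N#C[C:9]1=[CH:7]C[CH:1]=[CH:6]1.COC[CH:8]=[S:5]>>COC[C@@H:8]1[C@@H:1]2C[C@@H:7]([C:9](C#N)=[CH:6]2)[S:5]1`. In either pairing, C8-S5 drops to a single bond, and the carbon chain of the diene rearranges as well: C7-C9 and C6-C1 each drop to a single bond, and C9-C6 rises to a double bond. At each transition state the reacting atoms form a ring of six atoms.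

Each pairing then comes as an endo path and an exo path, with the methoxymethyl group as the reference group for those names. We write the four products side by side: `COC[C@@H]1S[C@@H]2C=C(C#N)[C@H]1C2` for the endo sulfur opposite inner substituent path, `COC[C@H]1S[C@@H]2C=C(C#N)[C@H]1C2` for the exo sulfur opposite inner substituent path, `COC[C@H]1S[C@H]2C[C@@H]1C=C2C#N` for the exo sulfur near inner substituent path and `COC[C@H]1S[C@@H]2C[C@H]1C=C2C#N` for the endo sulfur near inner substituent path.

We have three things to ask. How far have the new bonds come at each transition state? How high is each barrier? And what can we say about how the four saddle points differ?

For the bonds themselves, the bond orders are of Wiberg's kind, in the IAO basis and the charges are IAO charges, at B3LYP-D3(BJ)/def2-SVP. We take the pairing with sulfur on C1, endo name in hand: C7-C8 stands at 34% of its change in bond order at the transition state of the endo sulfur opposite inner substituent path, and C1-S5 stands at 27% of its change in bond order. Now its exo companion: C7-C8 stands at 35% of its change in bond order at the transition state of the exo sulfur opposite inner substituent path, and C1-S5 stands at 27% of its change in bond order. Across the board to the pairing with sulfur on C7, exo name in hand: C1-C8 stands at 33% of its change in bond order at the transition state of the exo sulfur near inner substituent path, and C7-S5 stands at 32% of its change in bond order. Its endo companion comes next: C1-C8 stands at 33% of its change in bond order at the transition state of the endo sulfur near inner substituent path, and C7-S5 stands at 33% of its change in bond order. Where do these saddle points stand along their paths? The transition state is early in all four paths.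

Now the heights. Here the level is ωB97M-V/def2-TZVP//B3LYP-D3(BJ)/def2-SVP in the gas phase, energies are told in electronic energy and a barrier is measured from the separated molecules, save where something else is named. For our four saddle points, in rising order of the barrier in electronic energy above the separated molecules at ωB97M-V/def2-TZVP//B3LYP-D3(BJ)/def2-SVP in the gas phase: the endo sulfur opposite inner substituent path, 1.2 kcal/mol; the endo sulfur near inner substituent path, 2.8 kcal/mol; the exo sulfur opposite inner substituent path, 4.8 kcal/mol, and the exo sulfur near inner substituent path, 5.6 kcal/mol, about the same.

We turn to the verdict between the two endo paths: the endo sulfur opposite inner substituent path is favoured over the endo sulfur near inner substituent path, of the paths computed, and the barrier in electronic energy above the separated molecules at ωB97M-V/def2-TZVP//B3LYP-D3(BJ)/def2-SVP in the gas phase of the endo sulfur near inner substituent path lies 1.6 kcal/mol above that of the endo sulfur opposite inner substituent path. Within the pairing with sulfur on C1, the barrier in electronic energy above the separated molecules at ωB97M-V/def2-TZVP//B3LYP-D3(BJ)/def2-SVP in the gas phase of the endo sulfur opposite inner substituent path lies 3.6 kcal/mol below that of the exo sulfur opposite inner substituent path. Across pairing and name at once, the barrier in electronic energy above the separated molecules at ωB97M-V/def2-TZVP//B3LYP-D3(BJ)/def2-SVP in the gas phase of the exo sulfur near inner substituent path lies 4.4 kcal/mol above that of the endo sulfur opposite inner substituent path. For the spread we write down a range of 4.4 kcal/mol between the lowest and the highest value of the barrier in electronic energy above the separated molecules at ωB97M-V/def2-TZVP//B3LYP-D3(BJ)/def2-SVP in the gas phase in the series.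

What of the balance between the new bonds where sulfur goes to C7? C1-C8 and C7-S5 are about equally far along at the transition state of the endo sulfur near inner substituent path, and at the transition state of the exo sulfur near inner substituent path, C1-C8 and C7-S5 are about equally far along.

Do the charges on the dienophile's carbon tell the saddle points apart? The calculation has C8 with a charge of -0.22 e at the transition state of the endo sulfur opposite inner substituent path and C8 with a charge of -0.24 e at the transition state of the exo sulfur opposite inner substituent path. Next to these we write C8 with a charge of -0.23 e at the transition state of the exo sulfur near inner substituent path and C8 with a charge of -0.22 e at the transition state of the endo sulfur near inner substituent path. At sulfur, the two endo paths show S5 with a charge of -0.08 e at the transition state of the endo sulfur opposite inner substituent path and S5 with a charge of -0.07 e at the transition state of the endo sulfur near inner substituent path.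

And the far side of each reaction? For the four products, in rising order of the reaction energy in electronic energy between the separate, relaxed molecules of the two sides at ωB97M-V/def2-TZVP//B3LYP-D3(BJ)/def2-SVP in the gas phase: the endo sulfur opposite inner substituent path, -37.5 kcal/mol; the endo sulfur near inner substituent path, -35.9 kcal/mol, and the exo sulfur opposite inner substituent path, -35.9 kcal/mol, and the exo sulfur near inner substituent path, -35.4 kcal/mol, about the same.

Last on the board goes a barrier of -5.4 kcal/mol in electronic energy above the separated molecules at B3LYP-D3(BJ)/def2-SVP in the gas phase on the endo sulfur opposite inner substituent path. Beside it we write a barrier of -2.9 kcal/mol in electronic energy above the separated molecules at B3LYP-D3(BJ)/def2-SVP in the gas phase on the endo sulfur near inner substituent path.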